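Start with what is drawn, and assume nothing beyond it. In `[CH2:8]=[CH:2]/[CH:6]=[CH:3]\[CH2:5]C1OCCO1` a five-membered ring holds two oxygens. The ring carbon between those oxygens carries C5, a methylene carbon, and one of the hydrogens on C5 is H5. C5 is joined to C3, and C3-C6 is a cis double bond. C6 is joined to C2 by a single bond, and C2-C8 is a double bond with a methylene end at C8.

What has to change? H5 has to travel from C5 to C8. The H5-C8 bond forms and the H5-C5 bond breaks. C5-C3 rises to a double bond and C6-C2 rises to a double bond, while C3-C6 drops to a single bond and C2-C8 drops to a single bond.

Where, then, is the fork? The list of bonds is the same for both paths, and the paths go by their products. The EZ-alkenes path is `C1COC([CH2:5]/[CH:3]=[CH:6]\[CH:2]=[CH2:8])O1>>C1COC(/[CH:5]=[CH:3]/[CH:6]=[CH:2]\[CH3:8])O1`, and the ZZ-alkenes path ends at `[CH3:8]/[CH:2]=[CH:6]\[CH:3]=[CH:5]/C1OCCO1`. In both products the C6-C2 double bond is cis. At C5-C3 the ring carbon and C6 stand trans in the EZ-alkenes product and cis in the ZZ-alkenes product.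

What could so small a change in the drawing do to a barrier? A forecast made from the structures alone offers an answer to test. The forecaster pictured a cyclic arrangement of C5, C3, C6, C2, C8 and H5. The forecaster reasoned that one substituent left on C5 would have to point inward and that the other would point outward, but mistakenly placed the inward one near the hydrogen on C6; that hydrogen points out of the cycle, and the inward substituent faces the C8 end instead. On the EZ-alkenes path the small hydrogen should be the inward one. On the ZZ-alkenes path the dioxolanyl group should sit inward, and its supposed contact with the hydrogen on C6 should be purely repulsive. The forecaster expected that this repulsion would be largely developed at the transition state, because C5 would be becoming planar there. The forecaster expected that the EZ-alkenes path would have the lower barrier. The forecaster guessed a definite size for the gap as well.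

Unless something else is named, an energy here is an electronic energy at ωB97M-V/def2-TZVP on geometries from B3LYP-D3(BJ)/def2-SVP in the gas phase, and a barrier is counted from the reactant at its lowest located minimum. On the order of the two paths: the blind forecast that the EZ-alkenes path would have the lower barrier holds: the barrier in electronic energy above the reactant at its lowest located minimum at ωB97M-V/def2-TZVP//B3LYP-D3(BJ)/def2-SVP in the gas phase on the EZ-alkenes path, 39.7 kcal/mol, is lower than that on the ZZ-alkenes path, 41.5 kcal/mol. The blind forecast of 3.0 kcal/mol for the gap by which the EZ-alkenes path would lie below the other, both barriers taken in electronic energy above the reactant at its lowest located minimum at ωB97M-V/def2-TZVP//B3LYP-D3(BJ)/def2-SVP in the gas phase, came out 1.2 kcal/mol too large, which counts as a hit.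

What is the separation, stated plainly? The barrier in electronic energy above the reactant at its lowest located minimum at ωB97M-V/def2-TZVP//B3LYP-D3(BJ)/def2-SVP in the gas phase of the ZZ-alkenes path lies 1.8 kcal/mol above that of the EZ-alkenes path. In the calculation, the EZ-alkenes path is favoured over the ZZ-alkenes path, of the paths computed.

A sceptic now wants to look inside the two transition states. Bond orders are Wiberg bond orders in the IAO basis and charges are IAO charges, at B3LYP-D3(BJ)/def2-SVP. With those terms fixed, where on the path does each saddle point stand? The transition state is central in both paths. And the moving hydrogen, how is it shared between its two carbons? H5-C5 and H5-C8 are about equally far along at the EZ-alkenes transition state, and H5-C5 and H5-C8 are about equally far along at the ZZ-alkenes transition state. Do the two saddle points differ at the moving hydrogen and at the carbon receiving it? The two paths are about the same in the share of its change in bond order that H5-C8 has made, the share of its change in bond order that H5-C5 has made, the charge on H5 and the charge on C8, all at the transition state.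

One atom is still unchecked: the carbon that carries the ring and gives up H5. What charge does it hold on each path? The charge on C5 at the EZ-alkenes transition state, -0.21 e, is more positive than that at the ZZ-alkenes transition state, -0.24 e.

The products have their own question: how do they stand against the reactant? The reaction energy in electronic energy between the separate, relaxed molecules of the two sides at ωB97M-V/def2-TZVP//B3LYP-D3(BJ)/def2-SVP in the gas phase on the EZ-alkenes path, -0.4 kcal/mol, is lower than that on the ZZ-alkenes path, 2.3 kcal/mol.

One doubt remains, on how far the gap hangs on the method. The barrier in electronic energy above the reactant at its lowest located minimum at B3LYP-D3(BJ)/def2-SVP in the gas phase on the EZ-alkenes path, 37.1 kcal/mol, and that on the ZZ-alkenes path, 37.5 kcal/mol, are about the same.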